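Exam question: how does the step `C1COC([C:4]#[N+:8][S-:6])O1.CC(C)(C)[C:9]#[CH:3]>>CC(C)(C)[c:9]1[s:6][n:8][c:4](C2OCCO2)[cH:3]1` run from its reactant end to its product end, where does its transition state lie, and how high is its barrier?

At the reactant end stand two separate molecules. In one, C4 is bonded to the ring carbon lying between the two oxygen atoms of a five-membered ring. C4 is also drawn with a triple bond to N8, and N8 carries S6. N8 bears a formal positive charge and S6 a formal negative charge. In the other molecule, C9 and C3 are joined by a triple bond; C3 carries one hydrogen and C9 a tert-butyl group. C4 and C3 belong to different molecules here, and so do S6 and C9.

Comparing the two sides of the drawing, C4-C3 and S6-C9 are the two bonds that form. They close a new five-membered ring of S6, N8, C4, C3 and C9. S6 stays attached to N8, C3 keeps its hydrogen, C4 keeps the ring with the two oxygen atoms, and C9 keeps the tert-butyl group. C4-N8 and C3-C9, both triple as drawn at the reactant end, stand as ring bonds on the product side.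

As drawn, from left to right, this step is a 1,3-dipolar cycloaddition of a nitrile sulfide to an alkyne.

Throughout, energies are given in electronic energy at B3LYP-D3(BJ)/def2-SVP in the gas phase, unless something else is named, and a barrier is counted from the complex of the two partners. Likewise, by bond order is meant the Wiberg bond order in the IAO basis.

The answer now goes along the path from the reactant end. Where does the transition state lie? The transition state lies at 18% of the stretch of the path in which the bonds change. Judged by how far the bond changes have come, the transition state is early.

The atoms to look at are C4 with C3 and S6 with C9. 18% into the stretch of the path in which the bonds change, the electronic energy at B3LYP-D3(BJ)/def2-SVP in the gas phase stands at 11.6 kcal/mol above the complex of the two partners; C4-C3 is 2.19 Å long (bond order 0.27), S6-C9 is 3.08 Å long (0.17).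

How high is the barrier? The calculation gives a barrier of 11.6 kcal/mol in electronic energy above the complex of the two partners at B3LYP-D3(BJ)/def2-SVP in the gas phase, alongside a barrier of 15.3 kcal/mol in electronic energy above the complex of the two partners at ωB97M-V/def2-TZVP//B3LYP-D3(BJ)/def2-SVP in the gas phase.

In how many stages does the path run? The path runs in one stage.

At which point of the stretch is each new bond half changed? C4-C3 is half changed at 33% of the stretch of the path in which the bonds change, and S6-C9 is half changed at 48% of that stretch.

The same pairs of atoms, C4 with C3 and S6 with C9, are the ones to read again towards the product side. 99% into the stretch of the path in which the bonds change, the electronic energy at B3LYP-D3(BJ)/def2-SVP in the gas phase stands at 64.7 kcal/mol below the complex of the two partners; C4-C3 is 1.45 Å long (bond order 1.20), S6-C9 is 1.88 Å long (1.08).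

At 99% of that stretch the path is not yet at its end: the energy there lies 10.6 kcal/mol above the minimum at the product end of the path. The calculation assigns the step a reaction energy of -75.3 kcal/mol in electronic energy between the minima at the two ends of the path at B3LYP-D3(BJ)/def2-SVP in the gas phase.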